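As a synthetic chemist reading this result, I begin with what the forecaster could see: the structures, the bonds that change, the level, the medium and what was asked. It could see no number from the calculation. The step as drawn is `O=C1N(C)CC[C@]12[N:4](CCC[CH2:9][Br:2])[C@H](CC2)c1nccc(c1)-c1cccc(OC(F)(F)F)c1>>c1(-c2cccc(c2)OC(F)(F)F)ccnc([C@@H]2[N+:4]3(CCC[CH2:9]3)[C@@]3(C(=O)N(C)CC3)CC2)c1.[Br-:2]`. The drawing shows a displacement of bromide by an amine of the same chain, which closes a ring.

In the reactant, N4 carries a four-carbon chain, and the terminal carbon of that chain, C9, holds Br2. N4-C9 forms and C9-Br2 breaks. The product has a new five-membered ring and a formal positive charge, with bromide as a separate anion.

The forecaster reasoned that a neutral molecule would give a cation and an anion in the gas phase, with nothing around to carry that charge. It thought a primary carbon and a good leaving group would help. It reasoned that closing a small ring would also help, since the chain should bring the nitrogen near the carbon. The forecaster argued that the short tether would bend the line of attack and cost energy. It thought the two substituted carbons beside N4 would make the lone pair harder to turn toward the chain and would slightly lower its nucleophilicity. It expected the large framework to absorb some of the charge. The forecaster concluded that the cost of separating charge would keep the barrier up despite those helps.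

For the transition state, the forecaster reasoned that separating charge in the gas phase would drive the stretching of C9-Br2. It expected N4-C9 to be well formed there while staying longer than in the product. The forecaster assumed a figure for each length.

The zero is the starting minimum, with gas-phase electronic energy. Behind both geometries and energies stands the neural network potential OrbMol v2.

For this ring closure the computation yields a barrier of 21.7 kcal/mol. The blind forecast of 28.0 kcal/mol for the barrier lies 6.3 kcal/mol over the calculated value. Next comes a 0.3 kcal/mol reaction energy from start to end of the path, the products lying together as an ion pair. One initial conformer underlies the barrier.

Now the new bond. The optimised structures give an N4-C9 separation of 1.53 Å at the product end of the path and N4-C9 measuring 2.09 Å at the transition state. The guess of 2.02 Å for N4-C9 is 0.07 Å shorter than the calculated value.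

The bond orders are Wiberg values, by GFN2-xTB. The saddle point has a bond order of 0.29 for N4-C9 at the saddle point and a bond order of 0.58 for C9-Br2.

On to the bond to bromine. The computed structures show C9-Br2 of length 1.95 Å at the reactant end of the path and C9-Br2 measuring 2.49 Å at the transition state. The guess of 2.58 Å for C9-Br2 is 0.09 Å longer than the calculated value. The potential was fitted to ωB97M-V in def2-TZVPD. The uphill reaction energy belongs to the gas phase. A polar solvent stabilises the ammonium and bromide ions, and there such a ring closure runs downhill.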